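Come with me to the reactant end of the path, where you have two separate molecules in front of you and every bond is as drawn on the left. Write the step on your page: `C[C:5](C)=[N+:9]=[N-:7].CC(=O)N(C)C[C:8]#[CH:2]>>CC(=O)N(C)C[C:8]1=[CH:2][C:5](C)(C)[N:9]=[N:7]1`. The step drawn here, read from left to right, is a 1,3-dipolar cycloaddition of a diazo compound to an alkyne.

Take the left side. Read the diazo compound `C[C:5](C)=[N+:9]=[N-:7]` from its carbon end. C5 carries two methyl groups and a double bond to N9; N9 has a formal plus charge and a double bond to N7; N7, at the end of the chain, has a formal minus charge. Now the alkyne `CC(=O)N(C)C[C:8]#[CH:2]`. C2 carries one hydrogen and a triple bond to C8. C8 carries a methylene group that leads to an amide nitrogen, and that nitrogen also holds a methyl group and an acetyl group.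

Then the right side, `CC(=O)N(C)C[C:8]1=[CH:2][C:5](C)(C)[N:9]=[N:7]1`. It carries a ring of five atoms. Walk round it with the labels: C8, C2, C5, N9, N7, and back to C8. Two bonds form: C5-C2 and N7-C8. C5-N9 drops to a single bond. C2-C8 is drawn triple on the left and double on the right. N9 and N7 carry no formal charge on the right, C2 keeps its hydrogen, and the chain on C8 stays attached.

Now follow the path itself, with your eyes on C5 and C2 and on N7 and C8. What follows is electronic energy at B3LYP-D3(BJ)/def2-SVP in the gas phase, with each barrier counted from the complex of the two partners, wherever nothing else is named. By bond order is meant the Wiberg bond order in the IAO basis. Where are C5 and C2, and N7 and C8? Once 1% of the stretch of the path in which the bonds change lies behind, the electronic energy at B3LYP-D3(BJ)/def2-SVP in the gas phase has come to 8.0 kcal/mol above the complex of the two partners; C5-C2 measures 2.60 Å (bond order 0.06), N7-C8 measures 2.66 Å (0.05).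

Where does the transition state lie? 29% of the stretch of the path in which the bonds change lies before the transition state. Judged by how far the bond changes have come at the transition state, 24% on average (under 40% early, over 60% late), the transition state is early; the per cent of the stretch says where it lies on the way, which is another measure. The path has a single stage.

And how high is that transition state? The climb in the calculation comes out as a barrier of 13.7 kcal/mol above the complex of the two partners, in electronic energy at B3LYP-D3(BJ)/def2-SVP in the gas phase. Beside it stands a barrier of 14.6 kcal/mol above the complex of the two partners, in electronic energy at ωB97M-V/def2-TZVP//B3LYP-D3(BJ)/def2-SVP in the gas phase.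

Now we are past the transition state. What do the same two pairs of atoms show here? Once 75% of the stretch of the path in which the bonds change lies behind, the electronic energy at B3LYP-D3(BJ)/def2-SVP in the gas phase has come to 18.0 kcal/mol below the complex of the two partners; C5-C2 measures 1.68 Å (bond order 0.89), N7-C8 measures 1.90 Å (0.73).

At 75% of that stretch the path is not yet at its end: the energy there lies 33.9 kcal/mol above the minimum at the product end of the path. The calculation gives a -51.9 kcal/mol reaction energy between the minima at the two ends of the path, in electronic energy at B3LYP-D3(BJ)/def2-SVP in the gas phase.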